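Which bonds have to be made and broken in `NC(=O)[CH2:8][C@@H:6]1O[CH2:9]1>>NC(=O)/[CH:8]=[CH:6]/O[CH3:9]`, and what does each reacting atom bear at either end of the step? A carbon-hydrogen bond forms, a carbon-carbon bond breaks, a carbon-hydrogen bond breaks and a carbon-carbon single bond becomes a double bond: this pattern the step shares with the other members of its class, steps that start from one molecule, all from two public data sets, all recomputed at one level. The class takes in which changing bonds share an atom and leaves out all else in a structure; in size the members go up to 10 non-hydrogen atoms.

The reactant is an epoxide with one substituent: a three-membered ring of C6, C9 and the oxygen atom. In that ring C9 is a methylene end, and C6 is a stereocentre that bears one hydrogen and the substituent. The substituent starts at the methylene carbon C8, which is joined through a carbonyl carbon to a primary amide group, and H8 is one of the two hydrogens on C8. The answer to the question has four parts. C6-C9 breaks, and this opens the epoxide between its two carbons. C8-H8 breaks. C9-H8 forms, and H8 ends up on the carbon of the former ring. C8-C6 rises to a double bond. At the saddle point the reacting atoms C9, H8, C8 and C6 form a ring of four atoms. The product is an open-chain methyl enol ether: C9 now bears three hydrogens as the methyl group on the oxygen, C6 bears that oxygen and one hydrogen, and C8 bears one hydrogen and the amide group. The new double bond is drawn trans, with the oxygen and the amide group on opposite sides.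

One level throughout, B3LYP-D3(BJ)/def2-SVP, geometries and harmonic frequencies included; 298.15 K, an ideal gas at 1 atm; in this class one molecule passes through the saddle point; each barrier is taken from the minimum at the reactant end of the path. From electronic to Gibbs free energy a barrier adds three changes: zero-point energy, thermal enthalpy, and entropy times minus the temperature. In free energy the barrier of this step reads 84.3 kcal/mol, in electronic energy 86.8 kcal/mol: they differ by the correction, -2.5 kcal/mol. The class is counted over 270 steps: their median correction is -3.1 kcal/mol, and four in five of them fall between -6.1 kcal/mol and -2.0 kcal/mol; the step told here lies inside that range. With only the electronic barrier of a further step in hand: take off 3.1 kcal/mol, keep 3.0 kcal/mol as margin; at least four of five counted steps lay inside. On this step the rule predicts 83.7 kcal/mol, the calculation finds 84.3 kcal/mol, 0.6 kcal/mol away, inside the margin.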